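What has to happen to the bonds in `Brc1ccc([C:8]([CH:2]=[C:4]=[O:7])=[O:10])cc1.C[C:9]#[CH:3]>>C[c:9]1[o:10][c:8](-c2ccc(Br)cc2)[cH:2][c:4](=[O:7])[cH:3]1`?

Two bonds have to be made, O10-C9 and C4-C3, and no atom leaves either molecule. As drawn, from left to right, this step is a [4+2] cycloaddition of an alpha-oxoketene with an alkyne to a 4H-pyran-4-one.

Take the left-hand molecule, `[O:7]=[C:4]=[CH:2][C:8](=[O:10])c1ccc(Br)cc1`. Its carbon C4 stands between two double bonds, one to O7 and one to C2. C2 bears a hydrogen and is joined by a single bond to C8. C8 is a ketone carbon: it carries O10 by a double bond and also bears the para-bromophenyl group, which stays as it is in this step, bromine included. The partner, `[CH:3]#[C:9]C`, is propyne: C9 bears the methyl group, C3 bears a hydrogen, and a triple bond joins the two.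

Now look at the chain O10, C8, C2, C4. Its two ends meet the two ends of the triple bond: O10 joins the methyl-bearing C9, and C4 joins the hydrogen-bearing C3. Along the chain, the drawn bonds shift. O10-C8 drops to a single bond. C8-C2 rises to a double bond. C2-C4 drops to a single bond. The triple bond C9-C3 becomes a double bond.

The product, `C[c:9]1[cH:3][c:4](=[O:7])[cH:2][c:8](-c2ccc(Br)cc2)[o:10]1`, has a new six-membered ring that holds O10 as its ring oxygen. In that ring, C4 bears O7 as a carbonyl oxygen, C8 the para-bromophenyl group, C9 the methyl group, and C2 and C3 one hydrogen each.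

Counted from the separated molecules: electronic energies, gas phase, geometries from B3LYP-D3(BJ)/def2-SVP throughout. At B3LYP-D3(BJ)/def2-SVP this step's barrier is 12.0 kcal/mol, at B3LYP-D3(BJ)/def2-TZVP 15.3 kcal/mol: a move by +3.3 kcal/mol. The 127 steps of its class computed alike show +3.4 kcal/mol in the median for that change, eight of ten between +2.9 kcal/mol and +4.1 kcal/mol: this step lies inside that span. In eight of ten or more of these steps the class's median, added to the barrier at B3LYP-D3(BJ)/def2-SVP, gave the barrier at B3LYP-D3(BJ)/def2-TZVP to within 0.7 kcal/mol: on a next step of the class computed alike allow for that much. For this step too the sum came within the allowance: 15.4 kcal/mol, 0.1 kcal/mol from its barrier at B3LYP-D3(BJ)/def2-TZVP; taken as it is, the barrier at B3LYP-D3(BJ)/def2-SVP misses that at B3LYP-D3(BJ)/def2-TZVP by 3.3 kcal/mol; this step is one of the 127 steps counted.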